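Take the imine, `[CH:4](=[N:6]\c1ccccc1)/c1ccco1`, and read off what sits on its reacting atoms. Its carbon, C4, carries one hydrogen and a furan ring, joined through the ring carbon that stands next to the furan oxygen. Its nitrogen, N6, carries a phenyl ring. Each end of the C4-N6 double bond therefore bears a ring. The furan is a five-membered ring with one oxygen, and the phenyl ring has six carbons.

The other molecule is methanol, `[CH3:1][OH:8]`, a much plainer partner. Its carbon, C1, carries three hydrogens and the hydroxyl oxygen O8, and O8 carries one hydrogen. There are no ring and no substituent on this side, just the carbon, the oxygen and their hydrogens.

With the atoms labelled, the reaction reads `[CH3:1][OH:8].c1ccc(/[N:6]=[CH:4]/c2ccco2)cc1>>[CH2:1]=[O:8].c1ccc([NH:6][CH2:4]c2ccco2)cc1`.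

As drawn, from left to right, this step is an uncatalysed transfer of two hydrogens from an alcohol to an imine.

Now follow the two hydrogens that move. H1 starts on C1 of methanol and ends on C4 of the amine. H8 starts on O8 of methanol and ends on N6 of the amine. The hydrogen on carbon goes to carbon, and the hydrogen on oxygen goes to nitrogen.

Two bonds form, H1-C4 and H8-N6. Two bonds break, H1-C1 and O8-H8. On the methanol side, C1-O8 rises to a double bond. C1 keeps its other two hydrogens, and the product on that side is formaldehyde, `C=O`. On the imine side, C4-N6 drops to a single bond. The product on that side is the amine, `c1ccc(NCc2ccco2)cc1`.

The rings stay where they were drawn. The furan ring remains on C4 and the phenyl ring remains on N6, and neither ring has a bond on the list of changes. In the amine, C4 is a methylene carbon standing between the furan ring and N6, with H1 as one of its two hydrogens. N6 ends up bearing the phenyl ring, C4 and the former H8.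

A bond's progress is the share made of its change in Wiberg bond order from end to end of the path; the energies, electronic, in the gas phase, at B3LYP-D3(BJ)/def2-SVP, count from the complex of the two partners.

35.9 kcal/mol is the barrier, +7.9 kcal/mol the reaction energy.

At the saddle point H1-C4 measures 1.51 Å (bond order 0.35), H8-N6 measures 1.10 Å (bond order 0.67), H1-C1 measures 1.29 Å (bond order 0.56) and O8-H8 measures 1.46 Å (bond order 0.22).

There the four forming and breaking bonds have come 57% of their way on the mean; in its class, 38 steps computed alike, the median is 52% and eight of ten lie between 49% and 56%: this step lies at the upper edge of that span, within a point of its end.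

Of these steps the half with a reaction energy of +2.2 kcal/mol or under has its saddle points at a median of 50%, the other half at 53%: in this class the bonds have come less far at the saddle points of the less uphill steps; this step is of the more uphill half.

Three classes computed alike, in the order of their median reaction energies, each with that median and with the median of how far the bonds have come at its saddle points: a diimide reduction of an alkene, 229 steps: -71.4 kcal/mol, 21%; a transfer of two hydrogens from an amine borane to an imine, 53 steps: -19.8 kcal/mol, 38%; this step's class, 38 steps: +2.2 kcal/mol, 52%.

A next step of this step's class has 4 points to allow for around the class's median: eight of ten or more of its steps keep within that; less far the less uphill that next step is.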